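In `C=CC[N:2]=[N+:9]=[N-:3].CN(C)[C:4]#[C:8]C>>C=CC[n:2]1[n:9][n:3][c:4](N(C)C)[c:8]1C` the bonds to be made are N2-C8 and N3-C4, and no bond is drawn as breaking. The step drawn here, read from left to right, is a 1,3-dipolar cycloaddition of an azide to an alkyne. The azide is allyl azide: its three nitrogens form a chain that runs from N2, which carries the allyl group through a methylene carbon, over N9, with a formal positive charge, to the terminal N3, with a formal negative charge. The alkyne is unsymmetrical: its triple bond joins C4, which carries a dimethylamino group through the amino nitrogen, to C8, which carries a methyl group. N2-N9 and N9-N3, both drawn double in the azide, and the triple bond C8-C4 become bonds of a new five-membered ring made up of N2, N9, N3, C4 and C8. This ring carries no formal charge as drawn. In it N2 bears the allyl group and is bonded to C8, which keeps its methyl group, while N3 is bonded to C4, which keeps its dimethylamino group. On geometries from B3LYP-D3(BJ)/def2-SVP throughout: electronic energies in the gas phase, with barriers from the complex of the two partners. Between B3LYP-D3(BJ)/def2-SVP and B3LYP-D3(BJ)/def2-TZVP this step's barrier moves by +1.9 kcal/mol: from 23.4 kcal/mol to 25.3 kcal/mol. Over 93 steps of the class, computed alike, that change has a median of +1.9 kcal/mol; its middle eight tenths run from +1.3 kcal/mol to +2.4 kcal/mol: this step lies inside that span. For a next step of this class computed alike, add the class's median to its barrier at B3LYP-D3(BJ)/def2-SVP and allow 0.6 kcal/mol either way for the barrier at B3LYP-D3(BJ)/def2-TZVP: the sum lay that near in eight of ten or more of the steps counted. With nothing added this step's barriers at B3LYP-D3(BJ)/def2-SVP and at B3LYP-D3(BJ)/def2-TZVP lie 1.9 kcal/mol apart; the sum comes to 25.3 kcal/mol with the median, 0.0 kcal/mol away: within the allowance. This step belongs to the 93 steps counted.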